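How much of the new bond is in place when this open chain reaches its transition state? Here is the step as drawn: `COC(=O)C[C:1]#[N+:8][CH-:2]/[CH:3]=[N:5]/C>>COC(=O)C[c:1]1[n:5](C)[cH:3][cH:2][n:8]1`. The step drawn here, read from left to right, is a ring closure of a C-imidoyl nitrile ylide to an imidazole.

Start with the left-hand structure. C1 is joined through N8 to C2, C2 to C3, and C3 to N5, so a bond between C1 and N5 closes a ring. The product is a five-membered ring with two nitrogens in it. What do you find on the reacting atoms? N5 carries a methyl group, and C1 carries a methylene group with the ester group on it. N8 has the formal plus charge and C2 the formal minus charge.

Only C1-N5 forms. Redraw the product and you see the rest: C1-N8 goes from triple to double, C2-C3 gains double-bond character, and C3-N5 drops to a single bond.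

So how far has all this come at the transition state? The charges are IAO charges and the bond orders are of Wiberg's kind, in the IAO basis, at B3LYP-D3(BJ)/def2-SVP. The optimised saddle point has C1-N5 measuring 2.67 Å at the transition state and a bond order of 0.15 for C1-N5. For comparison, the ring in the calculation has C1-N5 measuring 1.37 Å at the product end of the path. Put as progress, C1-N5 has covered 6% of the way to its product bond order at the transition state. And the neighbouring bonds? There you find a bond order of 2.07 for C1-N8, a bond order of 1.16 for C2-C3 and a bond order of 1.77 for C3-N5. This is an early transition state.

Has charge moved between the two ends of the forming bond? The calculation places -0.30 e on N5 at the reactant end of the path and -0.30 e on N5 at the transition state. At the other end it places 0.02 e on C1 at the reactant end of the path and 0.07 e on C1 at the transition state.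

Now, how high is the climb? What follows is free energy (low modes after Grimme, 1 atm) at ωB97M-V/def2-TZVP on geometries from B3LYP-D3(BJ)/def2-SVP in the gas phase, with each barrier counted from the reactant at its lowest located minimum, wherever nothing else is named. This step has a barrier that comes to 1.4 kcal/mol in free energy (low modes after Grimme, 1 atm) above the reactant at its lowest located minimum at ωB97M-V/def2-TZVP//B3LYP-D3(BJ)/def2-SVP in the gas phase. And where does it end? It ends with a -64.7 kcal/mol reaction energy in free energy (low modes after Grimme, 1 atm) between the reactant and the product, each at its lowest located minimum at ωB97M-V/def2-TZVP//B3LYP-D3(BJ)/def2-SVP in the gas phase.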